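`[CuH:3]<-1<-2(<-[CH:1](CN3C(/C(SC3=O)=C/c3c(OC)cc(OCCCC)c(Br)c3)=O)=[CH2:2]2)<-[P](C(C)C)(CC[P:5]1(C(C)C)C(C)C)C(C)C`

Start with what stays put: on both sides of the step Cu3 keeps its two phosphorus atoms, and the organic part keeps its ring of sulfur, nitrogen and three carbons, with two carbonyl groups on it. An exocyclic alkene on that ring carries an aryl group bearing bromine, a methoxy group and a butoxy group. None of that changes in the drawing.

Here is the step: `[CuH:3]<-1<-2(<-[CH:1](CN3C(/C(SC3=O)=C/c3c(OC)cc(OCCCC)c(Br)c3)=O)=[CH2:2]2)<-[P](C(C)C)(CC[P:5]1(C(C)C)C(C)C)C(C)C>>[Cu:3]<-1(<-[P:5](C(C)C)(C(C)C)CC[P]1(C(C)C)C(C)C)[C@H:1](CN1C(=O)/C(=C/c2cc(Br)c(cc2OC)OCCCC)SC1=O)[CH3:2]`.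

The step is the shift of a hydride from copper to the end carbon of a bound alkene.

Keep the labels straight: C1 is the inner alkene carbon, C2 the terminal one, H3 the hydrogen on copper, and P5 one of the phosphorus atoms. Reading the left side, Cu3 carries H3 directly and holds the C1-C2 alkene side-on, and C1 is attached through a methylene to the ring nitrogen, which makes this an allyl group. At the start Cu3 bears bis(diisopropylphosphino)ethane. On the right side, C2 has become a methyl group, C1 sits on Cu3 through a single bond, and the copper has three neighbours: C1 and both phosphorus atoms. In the drawing C2-H3 forms while Cu3-H3 and Cu3-C2 break.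

OrbMol v2 (a neural network potential) provided energies and geometries; OrbMol v2 imitates ωB97M-V/def2-TZVPD, and a small network taught at that level on similar steps corrected energies and geometries alike.

The drawing leaves a few things open. Which way round does the hydrogen add across the alkene? The drawing set the direction of addition, the calculation did not choose it, and the direction with Cu3 on C2 is not part of this account. Does the hydride go for another group of the molecule before the alkene? Whether the hydride would take another group of the molecule first was not examined. Which spin state do we work in? The complex was treated as a singlet at all three points.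

Just this step of the cycle was computed.

Now the shape, taking the copper contacts first. At the start Cu3-H3 is 1.58 Å, at the transition state 1.60 Å. At the start Cu3-C2 is 2.14 Å, at the transition state 2.08 Å. Cu3-P5 is 2.28 Å in the transition state. Then the carbon framework and the incoming hydrogen. At the start C1-C2 is 1.36 Å, at the transition state 1.43 Å. At the transition state C2-H3 is 1.67 Å. Bond lengths at the end are left out, as too few were checked.

Energies last.

The measure is gas-phase electronic energy, from the starting minimum.

Climbing from the start to the saddle point takes an activation barrier of 8.6 kcal/mol.

The barrier rests on one initial conformer.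

The step ends 15.5 kcal/mol below its start, and that leaves 24.1 kcal/mol for the reverse step. One note for the margin: zero-point energy is left out of the electronic energies, while a hydrogen moves in this step.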